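In `C[C:1](C[C:5](C)=[CH2:2])=[C:9]=O` the carbon C1 carries a methyl group and is doubly bonded to C9, the carbonyl carbon of the cumulated unit. One methylene group links C1 to C5. C5 bears a methyl group of its own and a double bond to the terminal methylene C2.

Which bonds have to change to reach `C[C:1]12C[C:5]1(C)[CH2:2][C:9]2=O`? C1-C5 forms and C2-C9 forms. C1-C9 drops to a single bond, and C5-C2 drops to a single bond. The reacting atoms form a ring of four atoms at the transition state, and C9 keeps its oxygen.

How high is the climb to that ring? On the convention: unless something else is named, an energy here is a free energy (low modes after Grimme, 1 M) at ωB97M-V/def2-TZVP on geometries from B3LYP-D3(BJ)/def2-SVP in the gas phase, and a barrier is counted from the minimum at the reactant end of the path. For this closure the calculation finds a 26.1 kcal/mol barrier in free energy (low modes after Grimme, 1 M) above the minimum at the reactant end of the path at ωB97M-V/def2-TZVP//B3LYP-D3(BJ)/def2-SVP in the gas phase.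

What does such a barrier come to in time? Two quantities translate it. A rate constant here is what transition state theory gives for the barrier at one temperature, for the gas phase. A half-life is the time after which half of the starting molecules are left at that rate constant.

At the first temperature the result is an Eyring rate constant of 3.1 x 10^-4 s-1 at 353 K (80 °C), from the free energy (low modes after Grimme, 1 M) barrier carried to that temperature, which yields a half-life of 37.7 min at 353 K (80 °C), from the free energy (low modes after Grimme, 1 M) barrier carried to that temperature. That is a part of a working day.

At the second temperature comes an Eyring rate constant of 1.2 x 10^-2 s-1 at 393 K (120 °C), from the free energy (low modes after Grimme, 1 M) barrier carried to that temperature, and with it a half-life of 60.2 s at 393 K (120 °C), from the free energy (low modes after Grimme, 1 M) barrier carried to that temperature. Such a time is counted in seconds.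

How firmly do these times stand?

None of these times is sharper than the barrier behind it, and a barrier at this level may be off by 3 to 5 kcal/mol, which at room temperature is a factor of about 160 to 4,600 in rate.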